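`C=[CH:9]/[C:8]([OH:2])=[CH:1]/N`

C1-C9 forms in `C=[CH:9]/[C:8]([OH:2])=[CH:1]/N>>[H]/[O+:2]=[C-:8]/[CH:1](N)[CH:9]=C`. C8-C9 breaks in the same step. This step is classed by the bonds that change in it: a carbon-carbon bond forms, a carbon-carbon bond breaks, a carbon-oxygen single bond becomes a double bond and a carbon-carbon double bond becomes a single bond; the other members are steps that start from one molecule, taken from a public data set and computed anew, that share this pattern. The sorting looks at the changing bonds and at which of them share an atom, at nothing beyond in the molecule; the members hold up to 10 non-hydrogen atoms.

The reactant `C=[CH:9]/[C:8]([OH:2])=[CH:1]/N` is an open-chain diene with four carbons in a row. The terminal methylene carbon is double-bonded to C9, C9 is joined by a single bond to C8, and C8 is double-bonded to C1. C1 carries an amino group and one hydrogen, C9 carries one hydrogen, and C8 carries the hydroxyl oxygen O2 and no hydrogen. The vinyl group, attached through C9, changes its point of attachment: it is bound to C8 in the reactant and to C1 in the product `[H]/[O+:2]=[C-:8]/[CH:1](N)[CH:9]=C`. C8-O2 rises to a double bond, and C8-C1 drops to a single bond. C1 now bears the amino group, a hydrogen, the vinyl group and C8. C8 bears O2 and C1 alone, with a formal negative charge, and O2 bears its hydrogen with a formal positive charge. At the saddle point, C1, C8 and C9 form a ring of three atoms, and O2 lies outside it.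

One level throughout, B3LYP-D3(BJ)/def2-SVP, gas phase, geometries and harmonic frequencies included; in this class one molecule passes through the saddle point; each barrier is taken from the minimum at the reactant end of the path. The energy that vibrations keep at absolute zero, the zero-point energy, differs between starting point and saddle point: that difference is added to the electronic barrier. This step has an electronic barrier of 66.5 kcal/mol; with zero-point energy it stands at 65.1 kcal/mol: a correction of -1.4 kcal/mol. -1.9 kcal/mol is the median correction over 65 of the class's steps, and -2.5 kcal/mol to -1.4 kcal/mol holds four in five of them; the step told here lies at the upper end of that range. The rule to carry over: electronic barrier less 1.9 kcal/mol gives the barrier with zero-point energy, within 0.6 kcal/mol for at least four in five counted steps. Here: 64.6 kcal/mol with the median correction, 65.1 kcal/mol by the calculation: 0.5 kcal/mol apart, inside the margin.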